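The reaction `FC(F)(F)c1cccc([C:9](=[O:2])[N-:8][N+:6]#[C:4]c2ccccc2)c1>>FC(F)(F)c1cccc(-[c:9]2[o:2][c:4](-c3ccccc3)[n:6][n:8]2)c1` has to make one bond, C4-O2, and it breaks none. O2 and C4 are the two ends of one chain that runs through C9, N8 and N6, and they meet within the same molecule. The step drawn here, read from left to right, is a ring closure of an N-acyl nitrile imine to a 1,3,4-oxadiazole.

Which groups sit on the reacting atoms? C4 carries the phenyl group and a triple bond to N6, and N6 bears a formal positive charge. Its neighbour N8 bears a formal negative charge and is bonded to C9. C9 holds the double bond to O2 and the benzene ring with the trifluoromethyl group. Neither aryl group takes part in the bond change as drawn.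

What else must alter once the chain has closed? The product holds a five-membered ring. Drawn with alternating bonds, it shows C9-O2 as a single bond, N8-C9 as a double bond and C4-N6 as a double bond. C9-O2 drops to a single bond. N8-C9 rises to a double bond.

How long is the new bond at the saddle point, and how far has it come? Throughout, the bond orders are of Wiberg's kind, in the IAO basis and the charges are IAO charges, at B3LYP-D3(BJ)/def2-SVP. The optimised structure has a single imaginary frequency of 194i cm-1. Its two chain ends are separated, with C4-O2 measuring 2.30 Å at the transition state, and the finished ring has C4-O2 measuring 1.36 Å at the product end of the path. The new bond shows a C4-O2 bond order of 0.22 at the transition state, and C4-O2 has covered 17% of the way to its product bond order.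

And the bonds inside the chain? Here the saddle point has an N8-C9 bond order of 1.22, a C4-N6 bond order of 2.21 and a C9-O2 bond order of 1.59.

Where between reactant and product does this structure lie? The saddle point is early.

Does the path pause anywhere on the way? The path runs in one stage.

Which of the two chain ends gives up electrons on the way to the saddle point? The carbon end has a charge of 0.11 e on C4 at the reactant end of the path and a charge of 0.20 e on C4 at the transition state. The oxygen end has a charge of -0.48 e on O2 at the reactant end of the path and a charge of -0.47 e on O2 at the transition state.

How high is the climb to this structure, and where does the step end? Here, energies are given in enthalpy at M06-2X/def2-TZVP//B3LYP-D3(BJ)/def2-SVP in the gas phase, unless something else is named, and a barrier is counted from the minimum at the reactant end of the path. The path crosses a 7.5 kcal/mol barrier in enthalpy above the minimum at the reactant end of the path at M06-2X/def2-TZVP//B3LYP-D3(BJ)/def2-SVP in the gas phase. The step ends with a reaction energy of -35.8 kcal/mol in enthalpy between the minima at the two ends of the path at M06-2X/def2-TZVP//B3LYP-D3(BJ)/def2-SVP in the gas phase.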